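Let us put the ring on the board and read it as drawn: `O=c1nc[nH:6][cH:1][cH:3]1`. It is a six-membered ring with a carbonyl group, two ring nitrogens and three ring carbons that each carry a hydrogen. C1 is the carbon we care about: it bears H1, and its two ring neighbours are N6, which carries a hydrogen of its own, and C3. C3 carries one hydrogen and sits next to the carbonyl carbon on its other side. The remaining carbon lies between N6 and the second nitrogen, and that nitrogen is bonded to the carbonyl carbon.

Now the product, `O=C1N=C[NH+:6]=[C-:1][CH2:3]1`. H1 has left C1 and sits on C3, so C3 is now a methylene carbon beside the carbonyl group. C1 has no hydrogen and is drawn with a negative formal charge, and N6 is drawn with a positive one. We read the changes off directly: C1-H1 breaks, C3-H1 forms. The drawing also shows that C3-C1 drops to a single bond and that C1-N6 rises to a double bond. The hydrogen moves between two carbons that are bonded to one another, so the reacting atoms C1, H1 and C3 make a ring of three atoms at the transition state.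

What do we want to know? How high is the barrier for such a shift? Where on the path does the transition state lie? And where does H1 stand between its two carbons as we walk along?

Two conventions go on the board. For energies, barriers are counted from the minimum at the reactant end of the path; unless something else is named they are given in electronic energy, in the gas phase, at B3LYP-D3(BJ)/def2-SVP. For the bonds, charges are IAO charges and bond orders are Wiberg bond orders in the IAO basis.

We start the walk on the reactant side and look at H1 and its distances to both carbons: 30% into the stretch of the path in which the bonds change, the electronic energy at B3LYP-D3(BJ)/def2-SVP in the gas phase stands at 64.9 kcal/mol above the minimum at the reactant end of the path; C3-H1 is 1.49 Å long (bond order 0.22), C1-H1 is 1.21 Å long (0.70).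

Next we ask where the top is. By the calculation, the transition state comes at 49% of the stretch of the path in which the bonds change, and judged by how far the bond changes have come, the transition state is central. As for the two bonds to H1, C1-H1 reaches half of its change at 46% of the stretch of the path in which the bonds change, and C3-H1 reaches half of its change at 48% of that stretch. On the form of the path, the calculation says that the path has a single stage.

How high is that top? The calculation gives a barrier of 71.6 kcal/mol in electronic energy above the minimum at the reactant end of the path at B3LYP-D3(BJ)/def2-SVP in the gas phase. With the energy taken again on the same geometries, it gives a barrier of 68.7 kcal/mol in electronic energy above the minimum at the reactant end of the path at ωB97M-V/def2-TZVP//B3LYP-D3(BJ)/def2-SVP in the gas phase.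

What remains is the product end, where we look once again at H1, at its new partner C3 and at the carbon it has left, and ask where the energy stands there: 100% into the stretch of the path in which the bonds change, the electronic energy at B3LYP-D3(BJ)/def2-SVP in the gas phase stands at 58.1 kcal/mol above the minimum at the reactant end of the path; C3-H1 is 1.12 Å long (bond order 0.83), C1-H1 is 1.85 Å long (0.06).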